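Start with the drawing. The fluoro member, as drawn, is `C[C:9](F)=[CH2:1].O=[N+]([O-])c1cccc([C:2](=[O:4])[O:6][OH:3])c1>>C[C@:9]1(F)[CH2:1][O:3]1.O=[N+]([O-])c1cccc([C:2]([OH:4])=[O:6])c1`. The peracid `[O:4]=[C:2]([O:6][OH:3])c1cccc([N+](=O)[O-])c1` gives up O3 to the alkene `[CH2:1]=[C:9](C)F`. The methyl member uses the same peracid, with `[CH2:1]=[C:9](C)C` as the alkene. Both alkenes have a bare methylene end, C1, and a substituted end, C9. C9 carries one methyl group in both members. The second group on C9 is what varies: a fluorine in the fluoro member, another methyl group in the methyl member. That group sits directly on an atom that gains a bond. The product is a three-membered ring of C1, C9 and O3. C1-O3 and C9-O3 form, O3-O6 breaks, and H3 moves from O3 to O4, so O3-H3 breaks and H3-O4 forms. C1-C9 drops to a single bond, and on the acid side C2-O4 drops to a single bond while O6-C2 rises to a double bond.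

From the structures one would expect the peracid oxygen to act as a seeker of electrons, going after the double bond. The forecaster reasoned that two methyl groups on C9 would feed electrons to that bond and make it a strong partner. It reasoned that a fluorine in place of one methyl group would pull electron density out of the double bond, and that its lone pairs would give back too little to make up for the pull. The forecaster expected the methyl member to have the lower barrier, and it guessed a figure for the gap between the two.

The setting, unless another is named: electronic energy, ωB97M-V/def2-TZVP//B3LYP-D3(BJ)/def2-SVP, the gas phase; a barrier is measured from the separated molecules. The blind forecast that the methyl member would have the lower barrier holds: the barrier in electronic energy above the separated molecules at ωB97M-V/def2-TZVP//B3LYP-D3(BJ)/def2-SVP in the gas phase for the methyl member, 18.3 kcal/mol, is lower than that for the fluoro member, 21.7 kcal/mol. On the size of the gap, the blind forecast of 4.0 kcal/mol for the gap by which the methyl member would lie below the other, both barriers taken in electronic energy above the separated molecules at ωB97M-V/def2-TZVP//B3LYP-D3(BJ)/def2-SVP in the gas phase, came out 0.6 kcal/mol too large, which counts as a hit. Read from one member to the other, the barrier in electronic energy above the separated molecules at ωB97M-V/def2-TZVP//B3LYP-D3(BJ)/def2-SVP in the gas phase of the fluoro member lies 3.4 kcal/mol above that of the methyl member.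

Now the transition states themselves. The charges are IAO charges and the bond orders are of Wiberg's kind, in the IAO basis, at B3LYP-D3(BJ)/def2-SVP. The fluoro member shows C1-O3 at 2.02 Å and C9-O3 at 2.16 Å and H3-O4 at 1.64 Å and O3-H3 at 1.01 Å and O3-O6 at 1.84 Å at the transition state of the fluoro member. The methyl member shows C1-O3 at 2.09 Å and C9-O3 at 2.18 Å and H3-O4 at 1.67 Å and O3-H3 at 1.00 Å and O3-O6 at 1.80 Å at the transition state of the methyl member. The transition state is early in both members.

The group was changed on C9. The next bond to ask about is C9-O3, the one that forms to that carbon. The two members are about the same in the C9-O3 distance, the H3-O4 distance, the O3-H3 distance, the charge on O3, the charge on H3, the charge on O6 and the charge on O4, all at the transition state.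

The methylene end comes next, at C1. C1-O3 at the transition state of the methyl member, 2.09 Å, is longer than that bond at the transition state of the fluoro member, 2.02 Å. Within each member the two carbons can be set against each other as well. C9-O3 at the transition state of the fluoro member, 2.16 Å, is longer than C1-O3, 2.02 Å, and C1-O3 at the transition state of the methyl member, 2.09 Å, is shorter than C9-O3, 2.18 Å.

Then the bond that breaks on the peracid side, O3-O6. O3-O6 at the transition state of the fluoro member, 1.84 Å, is longer than that bond at the transition state of the methyl member, 1.80 Å. O3-O6 is further along than H3-O4 at the transition state of the fluoro member. At the transition state of the methyl member, H3-O4 is less advanced than O3-O6.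

The charges on the two alkene carbons are the remaining contrast at the transition state. The charge on C9 at the transition state of the methyl member, 0.14 e, is more negative than that at the transition state of the fluoro member, 0.40 e. At the methylene end, the charge on C1 at the transition state of the fluoro member, -0.25 e, is more negative than that at the transition state of the methyl member, -0.22 e.

That leaves the end of the step, the separated products. The reaction energy in electronic energy between the separate, relaxed molecules of the two sides at ωB97M-V/def2-TZVP//B3LYP-D3(BJ)/def2-SVP in the gas phase for the fluoro member, -54.8 kcal/mol, is lower than that for the methyl member, -52.7 kcal/mol.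

Does the C1-O3 distance at the transition state go along with the barrier in this pair?

In this pair the lower barrier in electronic energy above the separated molecules at ωB97M-V/def2-TZVP//B3LYP-D3(BJ)/def2-SVP in the gas phase goes with the longer C1-O3 distance at the transition state.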